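Bonds to make and break in `c1ccc([C:5]([S:1][CH2:3][CH:9]=[CH2:8])=[CH2:2])nc1>>c1ccc([C:5](=[S:1])[CH2:2][CH2:8][CH:9]=[CH2:3])nc1`: C2-C8 forms and S1-C3 breaks. That is one new carbon-carbon bond and one lost carbon-sulfur bond, and nothing leaves or joins, so this is one molecule rearranging into an isomer.

Walk along the reactant, atom by atom. The six-membered ring with the nitrogen atom carries C5 on the ring carbon next to that nitrogen. C5 has two further partners: a double bond to the methylene end C2 and a single bond to the sulfur S1. S1 holds the methylene C3, and C3 is joined to C9, which has a double bond to the methylene end C8. So the chain reads C2, C5, S1, C3, C9, C8, with a double bond at each end, and S1-C3 is its middle link. The two ends of the chain, C2 and C8, are the atoms that have to meet.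

Now do the bookkeeping, bond by bond. C2 takes on a new carbon partner, so C2-C5 drops to a single bond. C8 does likewise, so C9-C8 drops to a single bond. S1 gives up C3, so C5-S1 rises to a double bond. C3 gives up S1, so C3-C9 rises to a double bond. All six changes belong to the same step. Note to self: two double bonds go in and two come out, just at new places.

Check against the product. C5 still carries the nitrogen ring, now with a double bond to S1 and a single bond to C2. C2 is joined to C8, C8 to C9, and C9 has a double bond to the methylene end C3. That makes the product a thioketone with a terminal alkene on its chain. None of the bonds of the nitrogen ring change.

At the saddle point the six reacting atoms form a ring, and its shape is a boat. How high is that saddle point?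

No structure was relaxed in a solvent: each number there rests on single points at the gas-phase geometries and is set against the gas phase; energies are electronic, at B3LYP-D3(BJ)/def2-SVP, the barrier counted from the minimum at the reactant end of the path; 0.5 kcal/mol or less counts as about the same. For this rearrangement the calculation finds a barrier of 20.5 kcal/mol in the gas phase. For acetonitrile, the conductor-like model lowers the barrier by 0.5 kcal/mol; SMD lowers it by 1.0 kcal/mol: the first counts as about the same as in the gas phase. For toluene, the conductor-like model lowers the barrier by 0.2 kcal/mol; SMD lowers it by 1.0 kcal/mol: the first counts as about the same as in the gas phase. Acetonitrile and toluene leave the barrier about where the other does, 0.3 kcal/mol apart, both in the conductor-like model. Charges are IAO charges. The labelled atoms are the sulfur S1 and the carbons C2, C3, C5, C8 and C9 of the open chain, where C2-C8 forms, S1-C3 breaks, C5-S1 and C3-C9 rise to double bonds, and C2-C5 and C9-C8 drop to single bonds. Signs aside, the labelled atoms bear 0.11 e less charge at the transition state than at the reactant end of the path. Take 100 steps computed alike whose labelled atoms bear over 0.10 e less charge, signs aside, at the transition state: acetonitrile in the conductor-like model lowers the barrier in 31 of them, leaves it about the same in 36 and raises it in 33; this step is among the 36 with about the same barrier; in SMD acetonitrile lowers this step's barrier. This step's gas-phase barrier is better taken from ωB97M-V/def2-TZVP, which on the same geometries gives 28.4 kcal/mol.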